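Let us put the step on the board: `C[C@@H](CCN1CC[C@@H]([N@@H+:4](Cc2ccc(-c3ccc(Cl)cc3)o2)[C@@:9](Oc2ccccc2)(OC(C)(C)C)[O-:6])C1)CC(C)(C)C.c1c[c:10](=[O:8])[nH:11]cc1>>C([C@@H](C)CCN1CC[C@H](C1)[N:4](Cc1ccc(-c2ccc(cc2)Cl)o1)[C@@:9](OC(C)(C)C)([OH:6])Oc1ccccc1)C(C)(C)C.c1[n:11][c:10]([OH:8])ccc1`.

Two bonds have to form, O6-H11 and H4-O8, and two have to break, N4-H4 and N11-H11. The change drawn is a proton relay via 2-pyridone that turns a zwitterionic tetrahedral adduct into the neutral form. Now we read the left side. N4 carries the formal plus charge, and it is bonded to H4 and to C9. C9 carries O6, with its formal minus charge, along with a phenoxy group and a tert-butoxy group. N4 also bears a methylene linked to a furan ring with a chlorophenyl group, and a carbon of a five-membered ring whose nitrogen holds a branched alkyl chain. In the pyridone, H11 is bonded to the ring nitrogen N11, and O8 is double-bonded to C10. On the right, the former H11 is on O6, the former H4 is on O8, and N11 bears no hydrogen. So the pyridone gives up one hydrogen at N11 and takes on another at O8.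

We want bond orders beside the lengths, and GFN2-xTB supplied the bond orders, of Wiberg's kind. For scale, we take the two bonds that have to break, and we have N4-H4 at 1.05 Å at the start of the path and an N11-H11 distance of 1.04 Å at the start of the path. For the two new bonds, we have O6-H11 measuring 1.00 Å at the product end of the path and an H4-O8 distance of 0.99 Å in the path's last minimum.

At the saddle point, which of the two new bonds is the shorter? O6-H11 in the transition structure, 1.35 Å, is longer than H4-O8, 1.16 Å. And which of the two breaking bonds? N11-H11 in the transition structure, 1.16 Å, is shorter than N4-H4, 1.36 Å.

How do the bond orders divide the two hydrogens between their neighbours? Around H11, the computation gives an O6-H11 bond order of 0.29 in the transition state beside an N11-H11 bond order of 0.59. Around H4, we find an H4-O8 bond order of 0.50 beside an N4-H4 bond order of 0.36.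

In the drawing, C9-O6 is single on both sides, while O8-C10 is double on the left and single on the right. What do these two bonds show at the transition state? The computed structure has a C9-O6 bond order of 1.18 and an O8-C10 bond order of 1.31.

Now the energies: counting starts at the minimum at the start of the path, in gas-phase electronic energy, unless noted; in that minimum the molecules lie together as one complex. The neural network potential OrbMol v2 yielded energies and coordinates. How high is the saddle point? The step costs a barrier of 7.0 kcal/mol. And where does the step finish? The computation finds a reaction energy that comes to -0.3 kcal/mol from start to end of the path, the products staying together as one complex. One initial conformer lies behind the barrier. The potential approximates ωB97M-V in def2-TZVPD. A correction fitted to DFT on related steps lowered the energy of the saddle point by three tenths of a kcal/mol.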